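Which bonds have to be made and broken, between which named atoms, when the two molecules on the left of `C[S:4]C(F)(F)F.FC(F)(F)c1cccc([C:2](=[O:7])[O:5][OH:6])c1>>C[S@@:4](C(F)(F)F)=[O:6].FC(F)(F)c1cccc([C:2]([OH:7])=[O:5])c1` become the two on the right?

The step drawn here, read from left to right, is an oxidation of a sulfide or thiophene at sulfur by a peracid.

S4-O6 and H6-O7 have to be made; O6-H6 and O6-O5 have to be broken. The sulfide is `C[S:4]C(F)(F)F`: S4 carries a methyl group and a trifluoromethyl group, and it has no bond to oxygen. The peracid is `[O:7]=[C:2]([O:5][OH:6])c1cccc(C(F)(F)F)c1`. Its benzene ring carries two substituents in meta relation, a trifluoromethyl group and the peracid group. The peracid group is a chain that starts at the ring carbon bonded to C2. C2 holds O7 by a double bond and O5 by a single bond, O5 is joined to O6, and O6 ends the chain with H6. Of the three oxygen atoms of the peracid, O6 is the one that S4 takes up. It is the outer oxygen of the peroxide link, and O5 is the inner one. H6 stands on O6 in the peracid, and O7 is the atom that receives it. C2-O7 drops to a single bond, and O5-C2 rises to a double bond. The methyl group, both trifluoromethyl groups and the benzene ring keep all their bonds as drawn.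

New on the right are a sulfoxide, `C[S@:4](=[O:6])C(F)(F)F`, and a carboxylic acid, `[O:5]=[C:2]([OH:7])c1cccc(C(F)(F)F)c1`. In the sulfoxide, S4 bears O6 by a double bond as drawn, beside its two carbon groups, and it is drawn with a defined configuration. In the acid, C2 bears O5 as its carbonyl oxygen and O7 as its hydroxyl oxygen, with the former H6 on O7.

B3LYP-D3(BJ)/def2-SVP for energies, geometries and harmonic frequencies alike, ideal gases at 298.15 K and 1 atm each; in this class two molecules meet at the saddle point, and barriers count from the separated molecules. The Gibbs free energy of activation is the electronic barrier plus the changes in zero-point energy and thermal enthalpy, plus the entropy term, which is minus the temperature times the change in entropy. The barrier goes from 10.7 kcal/mol in electronic energy to 21.6 kcal/mol in free energy: by +10.9 kcal/mol. The entropy term alone comes to +11.3 kcal/mol: at the saddle point two molecules move as one unit, and free motion has turned into vibration. Four in five of 69 counted reactions of the class show a correction from +9.8 kcal/mol to +11.9 kcal/mol, median +10.5 kcal/mol; here it lies inside that range. For a further reaction of the class: its electronic barrier plus 10.5 kcal/mol, margin 1.4 kcal/mol: enough in at least four of five counted reactions. For this reaction the sum is 21.2 kcal/mol, the computed barrier 21.6 kcal/mol: a gap of 0.4 kcal/mol, inside the margin.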